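What exactly changes, atom by atom, when methanol gives up two hydrogens to this imine, and how high is the barrier of the step?

Start with what sits on the reacting atoms in `[CH3:8][OH:1].N#CC/[N:5]=[CH:3]/c1ccccc1>>[CH2:8]=[O:1].N#CC[NH:5][CH2:3]c1ccccc1`.

The step drawn here, read from left to right, is an uncatalysed transfer of two hydrogens from an alcohol to an imine.

In methanol, `[CH3:8][OH:1]`, C8 carries three hydrogens, H8 among them, and O1 carries H1. The imine `N#CC/[N:5]=[CH:3]/c1ccccc1` has a double bond between C3 and N5. C3 bears a phenyl group and one hydrogen, while N5 bears a methylene carbon that carries the cyano group.

H8 leaves C8 and passes to C3: H8-C8 breaks and H8-C3 forms. H1 leaves O1 and passes to N5: O1-H1 breaks and H1-N5 forms. C8-O1 rises to a double bond, and C3-N5 drops to a single bond.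

The products are formaldehyde, `C=O`, and the amine `N#CC[NH:5][CH2:3]c1ccccc1`. In the amine, C3 has two hydrogens beside its phenyl group, and N5 has one hydrogen between C3 and the methylene carbon.

Every barrier is taken from the separated molecules; every structure stays as optimised in the gas phase; a solvent model changes the energy alone; all barriers rest on electronic energies from B3LYP-D3(BJ)/def2-SVP.

In the gas phase this step's barrier is 21.6 kcal/mol; in a conductor-like polarizable continuum model of toluene it is 22.1 kcal/mol, a shift of +0.5 kcal/mol with the change of medium.

Taking the 167 counted steps of the class together, the shifts centre on a median of +0.8 kcal/mol, with eight of ten inside +0.4 kcal/mol to +1.1 kcal/mol; this step belongs to those counted and lies within that span.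

As for a further step of this class, the estimate of the barrier in the conductor-like model of toluene is the value in the gas phase plus 0.8 kcal/mol, the margin being 0.4 kcal/mol, the span's greatest distance from the median; that margin is on the change of medium alone.

Worked through for this step, 21.6 kcal/mol plus 0.8 kcal/mol equals 22.4 kcal/mol; the barrier computed in the conductor-like model of toluene is 22.1 kcal/mol; the two lie 0.3 kcal/mol apart, inside the margin; with nothing added the gap would be 0.5 kcal/mol. B3LYP-D3(BJ)/def2-SVP puts this step's gas-phase barrier too low: on the same geometries ωB97M-V/def2-TZVP gives 32.0 kcal/mol.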